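The azide `C[N:5]=[N+:1]=[N-:2]` carries a methyl group on N5, and from N5 the chain runs through N1 to the terminal N2. The alkene `[CH2:7]=[C:6](CO)C(=O)OC` has an unsubstituted methylene end, C7, and a carbon C6 that bears both a methyl ester group and a hydroxymethyl group.

Which bonds must change to reach `COC(=O)[C@@:6]1(CO)[CH2:7][N:5](C)[N:1]=[N:2]1`? N5-C7 forms and N2-C6 forms. C7-C6 and N5-N1 each drop to a single bond. In the product a five-membered ring holds three nitrogen atoms and two carbon atoms, and C6 has become a stereocentre with four different neighbours.

What shape does the passage take? In the labelled form the step is `C[N:5]=[N+:1]=[N-:2].COC(=O)[C:6](CO)=[CH2:7]>>COC(=O)[C@:6]1(CO)[N:2]=[N:1][N:5](C)[CH2:7]1`. At the saddle point the reacting atoms form a ring of five atoms, and the ester carbonyl group is s-cis to the reacting C7-C6 double bond. The geometries were optimised at B3LYP-D3(BJ)/def2-SVP in the gas phase.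

How high is the saddle point at the level of the geometries? A convention comes before any energy: unless something else is named, an energy here is an electronic energy at B3LYP-D3(BJ)/def2-SVP in the gas phase, and a barrier is counted from the separated molecules. For this cycloaddition the calculation gives a barrier in electronic energy above the separated molecules at B3LYP-D3(BJ)/def2-SVP in the gas phase that comes to 10.7 kcal/mol. Across the whole step it finds a reaction energy of -28.7 kcal/mol in electronic energy between the separate, relaxed molecules of the two sides at B3LYP-D3(BJ)/def2-SVP in the gas phase.

What does the other basis set with the unchanged functional give, as a single point on those optimised structures? The answer is a barrier in electronic energy above the separated molecules at B3LYP-D3(BJ)/def2-TZVP//B3LYP-D3(BJ)/def2-SVP in the gas phase that comes to 15.8 kcal/mol. Against the geometry's own level, in electronic energy in the gas phase, the change from B3LYP-D3(BJ)/def2-SVP to B3LYP-D3(BJ)/def2-TZVP//B3LYP-D3(BJ)/def2-SVP raises the barrier, counted from the separated molecules, by 5.1 kcal/mol. The two sides of the step are then separated by a reaction energy of -21.0 kcal/mol in electronic energy between the separate, relaxed molecules of the two sides at B3LYP-D3(BJ)/def2-TZVP//B3LYP-D3(BJ)/def2-SVP in the gas phase.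

What does the remaining level give, again as a single point? Here the computed value is a barrier in electronic energy above the separated molecules at M06-2X/6-31G(d)//B3LYP-D3(BJ)/def2-SVP in the gas phase that comes to 13.6 kcal/mol. Between reactants and ring product stands a reaction energy of -35.9 kcal/mol in electronic energy between the separate, relaxed molecules of the two sides at M06-2X/6-31G(d)//B3LYP-D3(BJ)/def2-SVP in the gas phase. As for the shift, in electronic energy in the gas phase, the change from B3LYP-D3(BJ)/def2-SVP to M06-2X/6-31G(d)//B3LYP-D3(BJ)/def2-SVP raises the barrier, counted from the separated molecules, by 3.0 kcal/mol. Outside that comparison, ωB97M-V/def2-TZVP, which benchmarks usually find more accurate, gives this step a barrier of 16.8 kcal/mol and a reaction energy of -31.3 kcal/mol on the same geometries.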